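All right, let us put the step on the board: `O=[N+]([O-])/[CH:9]=[CH:7]/[CH:6]=[CH2:5].C[C:4](C=O)=[CH2:2]>>C[C@:4]1(C=O)[CH2:5][CH:6]=[CH:7][C@H:9]([N+](=O)[O-])[CH2:2]1`. One molecule, `[CH2:5]=[CH:6]/[CH:7]=[CH:9]/[N+](=O)[O-]`, carries a nitro group on C9, and C5 at the other end of its chain bears only hydrogens. The other, `[CH2:2]=[C:4](C)C=O`, carries a methyl group and a formyl group on C4, and C2 bears only hydrogens. Two bonds form, C5-C4 and C9-C2, and they close a six-membered ring. In the product, the nitro group stays on C9, and the methyl and formyl groups both stay on C4. Along the way, C6-C7 rises to a double bond. C5-C6 drops to a single bond, C7-C9 drops to a single bond, and C4-C2 drops to a single bond.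

The step drawn here, read from left to right, is a Diels-Alder reaction.

The saddle point we are discussing is the exo one, with the formyl group as the reference group, and it is s-cis. What is open? How high is the barrier of this step? From which point do we count it? And how much does the number move when we keep the geometries and change the level?

We need a convention before any energy enters. Unless something else is named, an energy here is an electronic energy at ωB97M-V/def2-TZVP on geometries from B3LYP-D3(BJ)/def2-SVP in the gas phase and a barrier is counted from the separated molecules. For our saddle point, the calculation finds a barrier of 20.1 kcal/mol above the separated molecules, in electronic energy at ωB97M-V/def2-TZVP//B3LYP-D3(BJ)/def2-SVP in the gas phase.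

Now the starting point. The minimum at the reactant end of the path is the complex of the two molecules, and we can begin the count there as well. From that minimum we count a barrier of 20.0 kcal/mol above the complex of the two partners, in electronic energy at ωB97M-V/def2-TZVP//B3LYP-D3(BJ)/def2-SVP in the gas phase. How far apart do the two zeros lie on the level of the geometries themselves? Counted from the complex of the two partners the barrier in electronic energy at B3LYP-D3(BJ)/def2-SVP in the gas phase is 4.1 kcal/mol higher than counted from the separated molecules. Keep basis-set superposition in mind: with a double-zeta basis, partners that sit close use each other's basis functions, so the complex and the saddle point both come out a few kcal/mol too low relative to the separated molecules.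

Next we hold all the structures still and change only the method of the energy. With the saddle point and the minima on both sides kept as optimised at B3LYP-D3(BJ)/def2-SVP, the barrier in electronic energy above the separated molecules in the gas phase comes to 13.3 kcal/mol at B3LYP-D3(BJ)/def2-SVP, 13.2 kcal/mol at B3LYP-D3(BJ)/6-31G(d), 21.0 kcal/mol at ωB97X-D/def2-TZVP and 20.1 kcal/mol at ωB97M-V/def2-TZVP. Let us take one change of level at a time. From B3LYP-D3(BJ)/def2-SVP to B3LYP-D3(BJ)/6-31G(d)//B3LYP-D3(BJ)/def2-SVP the barrier, counted from the separated molecules, moves by 0.1 kcal/mol: the two values count as about the same; both barriers are in electronic energy in the gas phase. Next in line, from B3LYP-D3(BJ)/def2-SVP to ωB97X-D/def2-TZVP//B3LYP-D3(BJ)/def2-SVP the barrier, counted from the separated molecules, rises by 7.7 kcal/mol; both barriers are in electronic energy in the gas phase.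

Where does the step lead? The step has a reaction energy that comes to -38.3 kcal/mol between the minima at the two ends of the path, in electronic energy at ωB97M-V/def2-TZVP//B3LYP-D3(BJ)/def2-SVP in the gas phase. The path shows a reaction energy that comes to -30.7 kcal/mol between the minima at the two ends of the path, in electronic energy at B3LYP-D3(BJ)/def2-SVP in the gas phase.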